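`CC[C:4]#[N+:6][O-:1].COC(=O)[C:3](F)=[CH2:7]`

Two bonds have to be made here: C4-C3 forms and O1-C7 forms. Each of them joins one molecule to the other, so the two molecules are tied at two points. Alongside them, C3-C7 drops to a single bond and C4-N6 drops to a double bond. Nothing gets cut outright: every atom keeps the neighbours it came with, and some pick up new ones.

On one side is `CC[C:4]#[N+:6][O-:1]`. C4 carries an ethyl group and is triple-bonded to N6, and N6 is bonded to O1. As drawn, N6 has a formal positive charge and O1 a formal negative charge. The ethyl group is the one substituent on this molecule.

On the other side is `COC(=O)[C:3](F)=[CH2:7]`, a methyl ester with a carbon-carbon double bond right next to its carbonyl carbon. C3 carries the fluorine and the ester group. C7 is a bare methylene end, with two hydrogens and no substituent.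

At the transition state the reacting atoms form a ring of five atoms. Note to self: keep track of where everything lands.

The product is `CC[C:4]1=[N:6][O:1][CH2:7][C@@:3]1(F)C(=O)OC`. It has one ring of five atoms and no formal charges. Going round it: C4, N6, O1, C7, C3, and back to C4. No atom is lost, since the product holds every atom of both molecules. The ethyl group stays on C4. The fluorine and the ester group both stay on C3, which now has four different groups on it and is a stereocentre. C7 is the ring methylene, with both its hydrogens, sitting between O1 and C3. So the ethyl-bearing ring carbon and the fluorine-bearing ring carbon end up as neighbours.

48 reactions that we have computed ourselves make up a card of this reaction's class: each, as drawn, a 1,3-dipolar cycloaddition of a nitrile oxide to an alkene, each with a path that joins its two ends; all of them are computed here along the path that bonds the substituted carbon of the alkene to the carbon end of the dipole, pair a nitrile oxide with a 1,1-disubstituted alkene, and vary in the group on the nitrile oxide's carbon and in the group on the acrylate carbon that bears the ester. A barrier counts from the separated molecules; all energies are electronic, at ωB97M-V/def2-TZVP//B3LYP-D3(BJ)/def2-SVP in the gas phase. Eight of ten barriers of the card lie between 9.2 kcal/mol and 14.7 kcal/mol; the median is 11.9 kcal/mol. Tried on its own members, each left out in turn, the median of the others misses the calculated barrier by 1.8 kcal/mol on the mean; 58% of these estimates lie within two kcal/mol. The card's estimate for this reaction, made without it, comes to 11.8 kcal/mol. The barrier from the calculation itself is 12.9 kcal/mol. That lies inside the span of the card's middle eight tenths. At 1.1 kcal/mol too low, the estimate's miss is smaller than the card's mean error of 1.8 kcal/mol. At the saddle point, C4-C3 measures 2.20 Å to 2.29 Å in eight of ten of the card's reactions, 2.24 Å by the card's estimate and 2.20 Å in the calculation; O1-C7 measures 2.11 Å to 2.25 Å in eight of ten of the card's reactions, 2.20 Å by the card's estimate and 2.15 Å in the calculation. As judged by how far its bonds have changed, the saddle point is early.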